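The forecaster thought of the ring as a four-carbon unit on seeing the structures: `COC(=O)[c:4]1c(=O)o[cH:7][cH:1][cH:6]1.FC(F)(F)[CH:5]=[CH2:2]>>COC(=O)[C@:4]12C(=O)O[C@H:7]([CH:1]=[CH:6]1)[C@@H:5](C(F)(F)F)[CH2:2]2`.

The step drawn here, read from left to right, is a Diels-Alder reaction of a 2-pyrone with an alkene.

Partner A is `COC(=O)[c:4]1[cH:6][cH:1][cH:7]oc1=O`, which bears C1, C4, C6 and C7, and partner B is `[CH2:2]=[CH:5]C(F)(F)F`, which bears C2 and C5. The ring of partner A has six atoms, one of them oxygen. C4 carries the ester group and stands next to the ring carbonyl, and C7 is bonded to the ring oxygen. In partner B, C5 bears the trifluoromethyl group and C2 is the methylene end. Two bonds form, C4-C2 and C7-C5. C6-C1 rises to a double bond. C4-C6, C1-C7 and C2-C5 each drop to a single bond. In the product C4 and C7 are bridgeheads, joined by three bridges: the ring carbonyl with the ring oxygen, C6-C1, and C2-C5.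

The forecaster reasoned, mistakenly, that the ester group would make C4 the most electrophilic end of the ring; an acceptor on C4 makes the far end, C7, the electrophilic one. It thought that the ring oxygen would feed electrons into C7. It argued that the trifluoromethyl group would drain the alkene and leave a weak electronic match. The forecaster judged that this mismatch would raise the barrier. It also thought that the pyrone ring would give up stabilization on reacting. The trifluoromethyl group was expected to press against the region around C7. All this should put the barrier above that of a well-matched pair.

The same reasoning extended to the geometry. C4-C2 was expected to be the shorter forming bond at the transition state. The forecaster argued that it would join C4, wrongly taken for the most electrophilic end, to the plain methylene end. C7-C5 was expected to trail because it would join two substituted carbons with the trifluoromethyl group in the way. Both distances should stay long enough to leave the transition state central on the path.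

How high does the step climb? The level is ωB97X-D/def2-SVP//B3LYP-D3(BJ)/def2-SVP in the gas phase and the energies are given in electronic energy, unless something else is named; a barrier is counted from the complex of the two partners. Bending the two molecules into their saddle-point shapes has its price: the electronic distortion energy of partner A at B3LYP-D3(BJ)/def2-SVP in the gas phase, 21.2 kcal/mol, is larger than that of partner B, 12.5 kcal/mol. Against this price stands an electronic interaction energy of -18.9 kcal/mol between the two distorted partners at the transition state at B3LYP-D3(BJ)/def2-SVP in the gas phase. Another count of the climb comes next, and here the calculation finds a barrier in electronic energy above the separated molecules at B3LYP-D3(BJ)/def2-SVP in the gas phase that comes to 14.7 kcal/mol. The figure for the step itself is a barrier in electronic energy above the complex of the two partners at ωB97X-D/def2-SVP//B3LYP-D3(BJ)/def2-SVP in the gas phase that comes to 26.3 kcal/mol. The blind forecast of 28.0 kcal/mol for the barrier in electronic energy above the complex of the two partners at ωB97X-D/def2-SVP//B3LYP-D3(BJ)/def2-SVP in the gas phase came out 1.7 kcal/mol too high, which counts as a hit.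

What lies on either side of that saddle point? It has a single imaginary frequency of 477i cm-1, and the path runs in one stage. Past it comes a reaction energy in electronic energy between the minima at the two ends of the path at ωB97X-D/def2-SVP//B3LYP-D3(BJ)/def2-SVP in the gas phase that comes to -27.8 kcal/mol.

Now the bond between C4 and C2. The optimised structure has a C4-C2 distance of 2.23 Å at the transition state. The forecast of 2.18 Å for C4-C2 came out 0.05 Å too short, which counts as a hit.

The other new bond is C7-C5, with a C7-C5 distance of 2.19 Å. The forecast of 2.45 Å for C7-C5 came out 0.26 Å too long. Set side by side, C4-C2 at the transition state, 2.23 Å, is longer than C7-C5, 2.19 Å. In the finished product these two bonds stand at a C4-C2 distance of 1.56 Å at the product end of the path and a C7-C5 distance of 1.55 Å.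

How far has the bonding come at the saddle point? By bond order is meant the Wiberg bond order in the IAO basis, by charge the IAO charge, at B3LYP-D3(BJ)/def2-SVP. The new bonds carry a C4-C2 bond order of 0.37 at the transition state and a C7-C5 bond order of 0.38. In terms of progress, C4-C2 stands at 39% of its change in bond order, and C7-C5 stands at 40% of its change in bond order. The old framework carries a C6-C1 bond order of 1.52, a C4-C6 bond order of 1.31 and a C1-C7 bond order of 1.32. The alkene bond stands at a C2-C5 bond order of 1.46.

What remains is the balance of the two new bonds and the place of the saddle point on the path. C7-C5 and C4-C2 are about equally far along at the transition state, with a synchronicity of 0.98 at the transition state. In the motion across the saddle point, of the stretching of the two forming bonds in the imaginary mode, C4-C2 makes up 42%. The two forming bonds have made 39% of their change in bond order on average at the transition state. The blind forecast that the transition state would be central does not hold: this is an early transition state.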